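Groups first, straight from the drawing: `COC(=O)c1ccc([C:5]#[N+:3][CH-:7][C:9](C(F)(F)F)=[CH2:8])cc1>>COC(=O)c1ccc([C:5]2=[N:3][CH:7]=[C:9](C(F)(F)F)[CH2:8]2)cc1`. C5 carries the aryl ring with the methyl ester para to it. C5 is tied to N3 by a triple bond, and N3 bears the formal plus. C7 bears the formal minus and one hydrogen. C9 holds the trifluoromethyl group, and C8 is the bare methylene end of the alkene. On the right both formal charges are gone.

As drawn, from left to right, this step is a 1,5-electrocyclisation of a C-vinyl nitrile ylide.

One bond forms, C5-C8, and that gives a five-membered ring of C5, N3, C7, C9 and C8. C7-C9 rises to a double bond, and C9-C8 drops to a single bond. C5-N3 is drawn triple on the left and double on the right.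

Open questions: how high is the barrier to making C5-C8, what is the reaction energy, and how far do those numbers differ from level to level?

The saddle point and the minima on both sides were optimised at B3LYP-D3(BJ)/def2-SVP, and every other level here is a single point on those structures. Before any number: the setting, unless another is named: electronic energy, B3LYP-D3(BJ)/def2-SVP, the gas phase, with a barrier measured from the reactant at its lowest located minimum.

Reaching the saddle point costs a barrier that comes to 12.9 kcal/mol in electronic energy above the reactant at its lowest located minimum at B3LYP-D3(BJ)/def2-SVP in the gas phase. For the whole step the calculation has a reaction energy of -43.4 kcal/mol in electronic energy between the reactant and the product, each at its lowest located minimum at B3LYP-D3(BJ)/def2-SVP in the gas phase.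

Now take away the dispersion term and keep the basis set. That gives a barrier that comes to 14.1 kcal/mol in electronic energy above the reactant at its lowest located minimum at B3LYP/def2-SVP//B3LYP-D3(BJ)/def2-SVP in the gas phase. The step then comes out with a reaction energy of -42.4 kcal/mol in electronic energy between the reactant and the product, each at its lowest located minimum at B3LYP/def2-SVP//B3LYP-D3(BJ)/def2-SVP in the gas phase. At B3LYP-D3(BJ)/def2-SVP, in electronic energy, the D3(BJ) dispersion term lowers the barrier, counted from the reactant at its lowest located minimum, by 1.2 kcal/mol.

Next, the basis sets, one after the other. Here the saddle point stands at a barrier that comes to 11.7 kcal/mol in electronic energy above the reactant at its lowest located minimum at B3LYP-D3(BJ)/6-31G(d)//B3LYP-D3(BJ)/def2-SVP in the gas phase. The step has a reaction energy of -45.5 kcal/mol in electronic energy between the reactant and the product, each at its lowest located minimum at B3LYP-D3(BJ)/6-31G(d)//B3LYP-D3(BJ)/def2-SVP in the gas phase. Set against B3LYP-D3(BJ)/def2-SVP, B3LYP-D3(BJ)/6-31G(d)//B3LYP-D3(BJ)/def2-SVP lowers the barrier, counted from the reactant at its lowest located minimum, by 1.2 kcal/mol; both barriers are in electronic energy in the gas phase.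

Then the second basis set. The calculation has a barrier that comes to 11.3 kcal/mol in electronic energy above the reactant at its lowest located minimum at B3LYP-D3(BJ)/def2-TZVP//B3LYP-D3(BJ)/def2-SVP in the gas phase. For the step there is a reaction energy of -43.2 kcal/mol in electronic energy between the reactant and the product, each at its lowest located minimum at B3LYP-D3(BJ)/def2-TZVP//B3LYP-D3(BJ)/def2-SVP in the gas phase. Set against B3LYP-D3(BJ)/def2-SVP, B3LYP-D3(BJ)/def2-TZVP//B3LYP-D3(BJ)/def2-SVP lowers the barrier, counted from the reactant at its lowest located minimum, by 1.6 kcal/mol; both barriers are in electronic energy in the gas phase.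

Finally, a change of functional on that basis set. The saddle point now has a barrier that comes to 12.3 kcal/mol in electronic energy above the reactant at its lowest located minimum at M06-2X/def2-TZVP//B3LYP-D3(BJ)/def2-SVP in the gas phase. The step comes to a reaction energy of -49.0 kcal/mol in electronic energy between the reactant and the product, each at its lowest located minimum at M06-2X/def2-TZVP//B3LYP-D3(BJ)/def2-SVP in the gas phase. Set against B3LYP-D3(BJ)/def2-SVP, M06-2X/def2-TZVP//B3LYP-D3(BJ)/def2-SVP moves the barrier, counted from the reactant at its lowest located minimum, by 0.6 kcal/mol: the two values count as about the same; both barriers are in electronic energy in the gas phase.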